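Question: for the step `FC(F)[C:2]#[N+:4][S-:5].CCO[CH:9]=[C:1](C)C>>CCO[C@@H:9]1[C:2](C(F)F)=[N:4][S:5][C:1]1(C)C`, how high is the barrier, how long are the two forming bonds at the transition state, and what does that transition state look like?

The forecaster could see the structures, the bonds that change, the level and the medium, and it could see no number from the calculation. The step drawn here, read from left to right, is a 1,3-dipolar cycloaddition of a nitrile sulfide to an alkene. Partner A is `FC(F)[C:2]#[N+:4][S-:5]`, which bears C2, N4 and S5, and partner B is `CCO[CH:9]=[C:1](C)C`, which bears C1 and C9. In partner A, N4 stands between C2 and S5, with a formal positive charge on N4 and a formal negative charge on S5. C2 carries the difluoromethyl group. In partner B, C9 carries the ethoxy group and C1 carries two methyl groups. Two bonds form, C2-C9 and S5-C1. C2-N4 drops to a double bond, and C9-C1 drops to a single bond. The product holds a five-membered ring.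

The forecaster reasoned that the difluoromethyl group on C2 would pull density out of the dipole and lower its empty orbital. It reasoned that the ethoxy group on C9 would push density into the alkene and raise its filled orbital. The forecaster judged that the main interaction should run from that filled orbital into that empty one. It expected a low barrier from this matched pairing with an unstable and very reactive dipole. The forecaster reasoned that a large, soft sulfur end and two methyl groups on C1 would keep S5-C1 long at the saddle point. It expected C2-C9 to be the shorter of the two new bonds there. The forecaster expected a strong release of energy and a low barrier to give an early transition state, with both new bonds still long.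

Now to the calculation. The path has a single stage, and the saddle point on it has a single imaginary frequency of 347i cm-1.

The first length to examine belongs to the bond between the dipole carbon and the oxygen-bearing carbon of the alkene. The optimised saddle point has C2-C9 measuring 2.21 Å at the transition state. The forecast of 2.30 Å for C2-C9 came out 0.09 Å too long, which counts as a hit. The sulfur end comes next, and here the same structure has S5-C1 measuring 2.95 Å. The forecast of 2.55 Å for S5-C1 came out 0.40 Å too short. The finished ring has C2-C9 measuring 1.53 Å at the product end of the path and S5-C1 measuring 1.88 Å.

The energies come next. Energies are given in electronic energy at ωB97M-V/def2-TZVP//B3LYP-D3(BJ)/def2-SVP in the gas phase, unless something else is named, and a barrier is counted from the separated molecules. Between the two ends of the step stands a reaction energy in electronic energy between the separate, relaxed molecules of the two sides at ωB97M-V/def2-TZVP//B3LYP-D3(BJ)/def2-SVP in the gas phase that comes to -56.7 kcal/mol. Of the two orbital pairings across the partners, the computed energies give this comparison: the gap from the HOMO of partner A to the LUMO of partner B at B3LYP-D3(BJ)/def2-SVP, 7.6 eV, is larger than the gap from the HOMO of partner B to the LUMO of partner A at B3LYP-D3(BJ)/def2-SVP, 4.2 eV. Reaching the saddle point has a cost in deformation, since the electronic distortion energy of partner A at B3LYP-D3(BJ)/def2-SVP in the gas phase, 15.3 kcal/mol, is larger than that of partner B, 7.9 kcal/mol. Against that cost stands an electronic interaction energy of -20.2 kcal/mol between the two distorted partners at the transition state at B3LYP-D3(BJ)/def2-SVP in the gas phase. On the medium, going from the gas phase to a conductor-like polarizable continuum model of acetonitrile at B3LYP-D3(BJ)/def2-SVP, in electronic energy, raises the barrier, counted from the separated molecules, by 1.5 kcal/mol. Going from the gas phase to a conductor-like polarizable continuum model of toluene at B3LYP-D3(BJ)/def2-SVP, in electronic energy, moves the barrier, counted from the separated molecules, by 0.8 kcal/mol, which counts as about the same.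

How high is the barrier? With the saddle point and the minima on both sides kept as optimised at B3LYP-D3(BJ)/def2-SVP, the barrier in electronic energy above the separated molecules in the gas phase comes to 2.9 kcal/mol at B3LYP-D3(BJ)/def2-SVP, 7.2 kcal/mol at B3LYP-D3(BJ)/def2-TZVP, 7.7 kcal/mol at M06-2X/6-31G(d), 11.1 kcal/mol at M06-2X/def2-TZVP and 9.6 kcal/mol at ωB97M-V/def2-TZVP. The blind forecast of 12.0 kcal/mol for the barrier in electronic energy above the separated molecules at ωB97M-V/def2-TZVP//B3LYP-D3(BJ)/def2-SVP in the gas phase came out 2.4 kcal/mol too high.

The look of the transition state remains. The charges are IAO charges and the bond orders are of Wiberg's kind, in the IAO basis, at B3LYP-D3(BJ)/def2-SVP. Between the partners, partner B has given up 0.13 e of charge at the transition state, and partner A has taken up 0.13 e of charge at the transition state. The new contacts show C2-C9 with a bond order of 0.29 at the transition state and S5-C1 with a bond order of 0.20. The multiple bonds of the partners appear as C2-N4 with a bond order of 2.12 and C9-C1 with a bond order of 1.52. The saddle point has a synchronicity of 0.83 at the transition state. In the motion across the saddle point, of the stretching of the two forming bonds in the imaginary mode, C2-C9 makes up 77%. C2-C9 stands at 30% of its change in bond order at the transition state, and S5-C1 stands at 21% of its change in bond order. On average the two forming bonds stand at 26% of their change in bond order. The blind forecast that the transition state would be early holds: this is an early transition state.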